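`Cl/[CH:4]=[CH:6]/[CH:5]=[CH2:9].N#C/[CH:7]=[CH:8]/Cl`

I start with the ring. Six atoms take part: C4, C6, C5 and C9 from the diene `[CH2:9]=[CH:5]/[CH:6]=[CH:4]/Cl`, C7 and C8 from its partner `N#C/[CH:7]=[CH:8]/Cl`. I trace the changes one by one. C9-C7 forms. C4-C8 forms. That closes the ring of the product `N#C[C@H:7]1[CH2:9][CH:5]=[CH:6][C@@H:4](Cl)[C@@H:8]1Cl`. Inside the diene, C9-C5 drops to a single bond and C6-C4 drops to a single bond. Between them, C5-C6 rises to a double bond. In the other molecule, C7-C8 drops to a single bond. C4 and C8 each carry a chlorine, and C7 carries the cyano group. The saddle point is the endo one. Good, the step is clear to me.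

Now the questions. How high is the barrier? Counted from where? And what does each level make of the same geometries?

I need a convention before any energy: unless something else is named, an energy here is an electronic energy at ωB97M-V/def2-TZVP on geometries from B3LYP-D3(BJ)/def2-SVP in the gas phase, and a barrier is counted from the separated molecules. With that fixed, I take the headline value, and the calculation gives a 20.4 kcal/mol barrier in electronic energy above the separated molecules at ωB97M-V/def2-TZVP//B3LYP-D3(BJ)/def2-SVP in the gas phase.

Next, the starting point of the count. The two molecules form a complex on the way to the saddle point, and that complex is a zero of its own. From there the computed climb is a 22.8 kcal/mol barrier in electronic energy above the complex of the two partners at ωB97M-V/def2-TZVP//B3LYP-D3(BJ)/def2-SVP in the gas phase. How far apart do the two zeros lie at the level of the geometries themselves? There, counted from the complex of the two partners the barrier in electronic energy at B3LYP-D3(BJ)/def2-SVP in the gas phase is 4.2 kcal/mol higher than counted from the separated molecules. One caution: in a basis of this size each partner borrows the other's basis functions once the two are close, which lowers the complex and the transition state by a few kcal/mol against the separated molecules (basis-set superposition).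

Now I keep the geometries and change the level only. Side by side, the barrier in electronic energy above the separated molecules in the gas phase, always with the saddle point and the minima on both sides as optimised at B3LYP-D3(BJ)/def2-SVP, comes to 14.2 kcal/mol at B3LYP-D3(BJ)/def2-SVP, 25.4 kcal/mol at B3LYP/6-31G(d), 19.8 kcal/mol at M06-2X/def2-TZVP and 20.4 kcal/mol at ωB97M-V/def2-TZVP. I want the shifts against the geometry's own level as well. For one of them, going from B3LYP-D3(BJ)/def2-SVP to B3LYP/6-31G(d)//B3LYP-D3(BJ)/def2-SVP, in electronic energy in the gas phase, raises the barrier, counted from the separated molecules, by 11.2 kcal/mol. For the next, going from B3LYP-D3(BJ)/def2-SVP to M06-2X/def2-TZVP//B3LYP-D3(BJ)/def2-SVP, in electronic energy in the gas phase, raises the barrier, counted from the separated molecules, by 5.6 kcal/mol.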